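Which groups sit on or next to the reacting atoms can be read off the reaction as drawn, `C[N-:2][N+:3]#[C:7]C(F)(F)F.C1CC1[CH:1]=[CH2:5]>>C[N:2]1[N:3]=[C:7](C(F)(F)F)[C@@H:1](C2CC2)[CH2:5]1`. As drawn, from left to right, this step is a 1,3-dipolar cycloaddition of a nitrile imine to an alkene. The nitrile imine, `C[N-:2][N+:3]#[C:7]C(F)(F)F`, reacts through the three-atom chain N2, N3, C7. N2 carries a methyl group and the formal negative charge. N3 carries the formal positive charge and has no substituent; a triple bond joins it to C7. C7 bears a trifluoromethyl group, so the carbon next to this reacting atom holds three fluorines. The alkene, `C1CC1[CH:1]=[CH2:5]`, reacts through the two carbons of its double bond. C1 bears one hydrogen and a cyclopropyl group, a three-membered ring attached through one of its carbons. C5 is a methylene end with two hydrogens and no other substituent. The cyclopropyl ring stands next to C1, and its own bonds are the same on both sides of the reaction. The two ends of the three-atom chain meet the two ends of the double bond: C7 pairs with C1, and N2 pairs with C5. Two bonds form, C7-C1 and N2-C5. The C7-N3 triple bond drops to a double bond, and the C1-C5 double bond drops to a single bond. The product, `C[N:2]1[CH2:5][C@H:1](C2CC2)[C:7](C(F)(F)F)=[N:3]1`, is neutral at N2 and N3, with neither formal charge left. New in it is a five-membered ring of N2, N3, C7, C1 and C5. In this ring, N2 bears the methyl group and C5; C7 bears the trifluoromethyl group and a double bond to N3; C1 is a stereocentre with the cyclopropyl group and one hydrogen. On geometries from B3LYP-D3(BJ)/def2-SVP throughout: electronic energies in the gas phase, with barriers from the separated molecules. The barrier of this step: 2.6 kcal/mol at B3LYP-D3(BJ)/def2-SVP; 6.5 kcal/mol at B3LYP-D3(BJ)/def2-TZVP; the move, +3.9 kcal/mol. Over 173 steps of the class, computed alike, that change has a median of +2.6 kcal/mol; its middle eight tenths run from +2.1 kcal/mol to +3.9 kcal/mol: this step lies at the upper edge of that span. In eight of ten or more of these steps the class's median, added to the barrier at B3LYP-D3(BJ)/def2-SVP, gave the barrier at B3LYP-D3(BJ)/def2-TZVP to within 1.3 kcal/mol: on a next step of the class computed alike allow for that much. For this step too the sum came within the allowance: 5.2 kcal/mol, 1.3 kcal/mol from its barrier at B3LYP-D3(BJ)/def2-TZVP.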